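Notes on this step, to reread later. Start at the reactant end, with the two partners as drawn. One partner is `C[N-:1][N+:5]#[C:6]c1cccc(F)c1`. Its chain runs from N1 through N5 to C6. N1 carries the methyl group and the formal negative charge. N5 carries the formal positive charge and is joined to C6 by a triple bond. C6 also holds the aryl ring with its fluorine. The other partner is `COC(=O)[C:3]#[N:4]`. There C3 is joined to N4 by a triple bond, and C3 also holds the ester group.

As drawn, from left to right, this step is a 1,3-dipolar cycloaddition of a nitrile imine to a cyano group.

The product side is `COC(=O)[c:3]1[n:1](C)[n:5][c:6](-c2cccc(F)c2)[n:4]1`. That molecule has a five-membered ring of three nitrogens and two carbons. Reading the labels across, N1 keeps its methyl group, C3 keeps the ester group and C6 keeps the aryl ring. Two bonds form: C6-N4 and N1-C3. Each one joins an end of the chain to an end of the cyano group. Nothing in the drawing breaks.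

So the atoms to watch are C6 and N4 on one side, N1 and C3 on the other. Two conventions go down here for later reference. The setting, unless another is named: electronic energy, B3LYP-D3(BJ)/def2-SVP, the gas phase, with a barrier measured from the complex of the two partners. Also, by bond order is meant the Wiberg bond order in the IAO basis, by charge the IAO charge.

Now the path itself, with those four atoms in view. 2% into the stretch of the path in which the bonds change, the electronic energy at B3LYP-D3(BJ)/def2-SVP in the gas phase stands at 5.1 kcal/mol above the complex of the two partners; C6-N4 is 2.51 Å long (bond order 0.08), N1-C3 is 2.57 Å long (0.07).

Where does the transition state lie? The transition state comes at 32% of the stretch of the path in which the bonds change.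

Next, the height of that saddle point. The calculation gives a barrier that comes to 8.6 kcal/mol in electronic energy above the complex of the two partners at B3LYP-D3(BJ)/def2-SVP in the gas phase. Right beside it stands a barrier that comes to 9.7 kcal/mol in electronic energy above the complex of the two partners at ωB97M-V/def2-TZVP//B3LYP-D3(BJ)/def2-SVP in the gas phase.

How far have C6-N4 and N1-C3 come at that saddle point? Early or late is judged here by the bond orders: on average the two forming bonds have come 18% of their way at the transition state (early under 40%, late over 60%), which makes it early; the place on the way, in per cent of the stretch, is a second measure.

Does one of the two stand ahead of the other there? At the transition state, C6-N4 and N1-C3 are about equally far along.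

Over the whole stretch, do C6-N4 and N1-C3 change together or one after the other? Along the path C6-N4 and N1-C3 change together. C6-N4 reaches half of its change at 59% of the stretch of the path in which the bonds change, and N1-C3 reaches half of its change at 62% of that stretch. The path has a single stage.

Now C6 and N4 again, and N1 and C3, at a point beyond the saddle. 48% into the stretch of the path in which the bonds change, the electronic energy at B3LYP-D3(BJ)/def2-SVP in the gas phase stands at 5.3 kcal/mol above the complex of the two partners; C6-N4 is 2.00 Å long (bond order 0.47), N1-C3 is 2.04 Å long (0.41). The point at 48% of that stretch is not the path's end: its energy stands 89.1 kcal/mol above the minimum at the product end of the path. The calculation finds a -83.8 kcal/mol reaction energy in electronic energy between the minima at the two ends of the path at B3LYP-D3(BJ)/def2-SVP in the gas phase.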